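Let us look at what sits around the reacting atoms in `CC(C)[C:4]([C:9](C)=[C:2](C)[CH3:3])=[O:7]>>CC(C)/[C:4](=[C:9](\C)[C:2](C)=[CH2:3])[OH:7]`. Its partner in this pair starts from `C[C:2]([CH3:3])=[C:9](C)[C:4](=[O:7])c1cccnc1`. C4 is a carbonyl carbon with O7 on it, and C4 is joined to C9. C9 carries a methyl group and a double bond to C2. C2 carries two methyl groups, and one of them, C3, holds the hydrogen H3 that we want to follow. Reading across the arrow, H3-C3 breaks and H3-O7 forms. C3-C2 rises to a double bond, and C9-C4 rises to a double bond. C2-C9 drops to a single bond, and C4-O7 drops to a single bond.

The one thing we change is the group on C4. The isopropyl group is a single carbon bearing two methyl groups; the 3-pyridyl group is a ring of six atoms, one of them nitrogen. Either group sits next to O7, the atom that takes up H3, and neither group has a bond that forms or breaks.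

What would we look for from the drawings alone? The forecaster reasoned that the 3-pyridyl ring would conjugate with the dienol system developing at the saddle point. It reasoned that the isopropyl group would do nothing for that developing framework. The 3-pyridyl reactant should also be stabilised by its own conjugation, and the forecaster reasoned that some of this would be lost as the carbonyl pi bond breaks. The forecaster expected these two effects to cancel in part. The forecaster concluded that the conjugation in the saddle point would outweigh the loss, and that the 3-pyridyl member would have the lower barrier.

The level is ωB97M-V/def2-TZVP//B3LYP-D3(BJ)/def2-SVP in the gas phase, the energies are given in electronic energy and a barrier is counted from the reactant at its lowest located minimum, unless something else is named. The blind forecast that the 3-pyridyl member would have the lower barrier does not hold: the barrier in electronic energy above the reactant at its lowest located minimum at ωB97M-V/def2-TZVP//B3LYP-D3(BJ)/def2-SVP in the gas phase for the 3-pyridyl member, 32.6 kcal/mol, is higher than that for the isopropyl member, 29.6 kcal/mol. As for the size of the gap, the blind forecast of 1.5 kcal/mol for the gap by which the 3-pyridyl member would lie below the other, both barriers taken in electronic energy above the reactant at its lowest located minimum at ωB97M-V/def2-TZVP//B3LYP-D3(BJ)/def2-SVP in the gas phase, came out 4.5 kcal/mol too large. Setting the two members side by side, the barrier in electronic energy above the reactant at its lowest located minimum at ωB97M-V/def2-TZVP//B3LYP-D3(BJ)/def2-SVP in the gas phase of the 3-pyridyl member lies 3.0 kcal/mol above that of the isopropyl member.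

Now we go to the two saddle points, and we read the bonds to H3 there. The bond orders are of Wiberg's kind, in the IAO basis, at B3LYP-D3(BJ)/def2-SVP. The varied group stands on C4, next to O7. The bond to ask about is H3-O7, and then H3-C3 at the other end of the shift. The two members are about the same in the H3-O7 distance, the H3-C3 distance, the share of its change in bond order that H3-O7 has made and the share of its change in bond order that H3-C3 has made, all at the transition state.

We take each member on its own. H3-C3 and H3-O7 are about equally far along at the transition state of the isopropyl member, and H3-C3 and H3-O7 are about equally far along at the transition state of the 3-pyridyl member. And where does the saddle point sit along the path? The transition state is central in both members.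

Where does the step end? The former H3 now sits on O7, and C3 is a methylene end, in `C=C(C)/C(C)=C(\O)C(C)C` and in `C=C(C)/C(C)=C(\O)c1cccnc1`. The reaction energy in electronic energy between the reactant and the product, each at its lowest located minimum at ωB97M-V/def2-TZVP//B3LYP-D3(BJ)/def2-SVP in the gas phase for the 3-pyridyl member, 11.1 kcal/mol, is higher than that for the isopropyl member, 9.9 kcal/mol.

Last, we put the two barriers side by side on the geometry's own footing, where the barrier in electronic energy above the reactant at its lowest located minimum at B3LYP-D3(BJ)/def2-SVP in the gas phase for the isopropyl member, 26.1 kcal/mol, is lower than that for the 3-pyridyl member, 28.7 kcal/mol.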